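The first thought on seeing `Cc1ccc(-c2ccc[c:1]([N+:7]#[C-:3])c2)cc1>>Cc1ccc(-c2ccc[c:1]([C:3]#[N:7])c2)cc1` concerns which end of the carbon-nitrogen unit is bound to the ring. As drawn, from left to right, this step is a rearrangement of an isocyanide to a nitrile. On the left of the arrow, the ring carbon C1 carries N7, and N7 carries the terminal carbon C3, with a formal positive charge on N7 and a formal negative charge on C3. On the right, C1 carries C3, and C3 carries N7, which now ends a neutral cyano group. C1-N7 breaks and C1-C3 forms in the same step. The link between C3 and N7 is drawn triple on both sides. The second ring, with its methyl group, is drawn unchanged.

From these structures the forecaster pictured the carbon-nitrogen unit pivoting about C1 with its triple bond intact. The forecaster pictured C1 bridging both ends of that unit at the transition state. The forecaster reasoned that C1-N7 and C1-C3 would both be partly present at similar lengths, so the transition state should be central, neither early nor late. The forecaster thought the reorganisation at the isocyanide carbon would keep the step intrinsically slow at room temperature. It reasoned that the ring's pi system should partly stabilise the migrating carbon and trim the barrier slightly next to a plain alkyl isocyanide. The forecaster expected both partial bonds to be stretched past normal single-bond lengths. The forecaster thought C1 would stand almost equidistant from the two atoms and slightly nearer N7 because nitrogen is smaller.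

The structures now give way to the calculation. There, the path has a single stage, and its transition state carries a single imaginary frequency of 396i cm-1. Take the breaking bond. The path starts from a C1-N7 distance of 1.38 Å at the reactant end of the path and reaches a C1-N7 distance of 1.79 Å at the transition state. The forecast of 1.80 Å for C1-N7 was 0.01 Å too long, which counts as a hit. On the forming side, the optimised saddle point has a C1-C3 distance of 1.64 Å. The forecast of 1.85 Å for C1-C3 was 0.21 Å too long. The guess that C1 would stand slightly nearer N7 does not hold: at the transition state it is nearer C3. Then comes a C1-C3 distance of 1.44 Å at the product end of the path. The imaginary mode divides the motion between the two bonds. C1-N7 makes up 81% of the stretching of the two forming and breaking bonds in the imaginary mode, while C1-C3 makes up 19% of the stretching of the two forming and breaking bonds in the imaginary mode.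

Now the energy of the step. The level is ωB97M-V/def2-TZVP//B3LYP-D3(BJ)/def2-SVP in the gas phase and the energies are given in electronic energy, unless something else is named; a barrier is counted from the minimum at the reactant end of the path. For the climb, the computed result is a barrier in electronic energy above the minimum at the reactant end of the path at ωB97M-V/def2-TZVP//B3LYP-D3(BJ)/def2-SVP in the gas phase that comes to 37.1 kcal/mol. The blind forecast of 37.0 kcal/mol for the barrier in electronic energy above the minimum at the reactant end of the path at ωB97M-V/def2-TZVP//B3LYP-D3(BJ)/def2-SVP in the gas phase was 0.1 kcal/mol too low, which counts as a hit. For the step as a whole there stands a reaction energy in electronic energy between the minima at the two ends of the path at ωB97M-V/def2-TZVP//B3LYP-D3(BJ)/def2-SVP in the gas phase that comes to -19.7 kcal/mol.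

What remains is the electronic description of the saddle point. By bond order is meant the Wiberg bond order in the IAO basis, by charge the IAO charge, at B3LYP-D3(BJ)/def2-SVP. On the charges, the calculation sets -0.10 e on N7 at the reactant end of the path beside -0.17 e on N7 at the transition state. For the other atom of the unit, it sets -0.08 e on C3 at the reactant end of the path beside -0.07 e on C3 at the transition state. The bonds to the ring appear with a C1-C3 bond order of 0.68 and a C1-N7 bond order of 0.44. Measured against the two ends of the path, C1-C3 has made 62% of its change in bond order, and C1-N7 has made 59% of its change in bond order. On average the two forming and breaking bonds stand at 61% of their change in bond order, with a synchronicity of 0.98 at the transition state. That leaves the position of the saddle point along the path. The blind forecast that the transition state would be central does not hold: the transition state is late.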